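`O=S(=O)(c1ccccc1)[CH:9]=[N+:4]=[N-:7].N#CC[C:6]#[CH:5]`

The question is what happens to the cycloaddition barrier when the group on the diazo carbon C9 is a phenylsulfonyl group in one reaction and a tert-butyl group in the other.

Both reactions use the alkyne `C#CCC#N`, and they differ in the diazo partner, `[N-]=[N+]=CS(=O)(=O)c1ccccc1` or `CC(C)(C)C=[N+]=[N-]`. Drawn with labels, the phenylsulfonyl member is `O=S(=O)(c1ccccc1)[CH:9]=[N+:4]=[N-:7].N#CC[C:6]#[CH:5]>>N#CC[C:6]1=[CH:5][N:7]=[N:4][C@H:9]1S(=O)(=O)c1ccccc1` and the tert-butyl member is `CC(C)(C)[CH:9]=[N+:4]=[N-:7].N#CC[C:6]#[CH:5]>>CC(C)(C)[C@@H:9]1[N:4]=[N:7][CH:5]=[C:6]1CC#N`. C9 carries one hydrogen and the varied group, and it is bonded to N4, which is bonded to the terminal N7. On the alkyne, C5 is the terminal carbon with its hydrogen, and C6 carries the cyanomethyl arm. Two bonds form, C9-C6 and N7-C5, while C9-N4 drops to a single bond and C5-C6 drops from a triple to a double bond. The product holds a five-membered ring of C9, N4, N7, C5 and C6. The varied group therefore stands directly on an atom that gains a new bond, and the cyano group lies one methylene away from C6.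

The forecaster reasoned that the remote cyano group would leave the alkyne close to electron-neutral. It reasoned that the barrier should depend mainly on how well the diazo compound donates electrons into the triple bond. The forecaster expected the tert-butyl group to leave C9 electron-rich and nucleophilic. It expected the sulfonyl unit to pull density off C9 and the diazo unit, and it argued that this would make the phenylsulfonyl compound a poorer partner. The forecaster judged that any difference in the size of the two groups should count for less than this electronic effect. The forecaster concluded that the tert-butyl member would have the lower barrier, and it guessed a value for the gap.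

Unless something else is named, an energy here is an electronic energy at ωB97M-V/def2-TZVP on geometries from B3LYP-D3(BJ)/def2-SVP in the gas phase, and a barrier is counted from the separated molecules. The blind forecast that the tert-butyl member would have the lower barrier holds: the barrier in electronic energy above the separated molecules at ωB97M-V/def2-TZVP//B3LYP-D3(BJ)/def2-SVP in the gas phase for the tert-butyl member, 12.6 kcal/mol, is lower than that for the phenylsulfonyl member, 16.2 kcal/mol. On the size of the gap, the blind forecast of 3.0 kcal/mol for the gap by which the tert-butyl member would lie below the other, both barriers taken in electronic energy above the separated molecules at ωB97M-V/def2-TZVP//B3LYP-D3(BJ)/def2-SVP in the gas phase, came out 0.6 kcal/mol too small, which counts as a hit. In the calculation, going from the tert-butyl group to the phenylsulfonyl group on C9, the barrier in electronic energy above the separated molecules at ωB97M-V/def2-TZVP//B3LYP-D3(BJ)/def2-SVP in the gas phase of the phenylsulfonyl member lies 3.6 kcal/mol above that of the tert-butyl member.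

C9 is where the varied group stands. The bond to ask about next is C9-C6. In the optimised structures, C9-C6 at the transition state of the phenylsulfonyl member, 2.28 Å, is shorter than that bond at the transition state of the tert-butyl member, 2.32 Å. The other forming bond is N7-C5: the phenylsulfonyl member shows lengths of 2.28 Å for C9-C6 and 2.28 Å for N7-C5 at the transition state of the phenylsulfonyl member, and the tert-butyl member shows lengths of 2.32 Å for C9-C6 and 2.26 Å for N7-C5 at the transition state of the tert-butyl member.

The bond orders are of Wiberg's kind, in the IAO basis, at B3LYP-D3(BJ)/def2-SVP. How far has each forming bond come? The two members are about the same in the N7-C5 distance, the share of its change in bond order that C9-C6 has made and the share of its change in bond order that N7-C5 has made, all at the transition state. C9-C6 and N7-C5 are about equally far along at the transition state of the phenylsulfonyl member. As for the position on the path, the transition state is early in both members.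

Where the step ends, the reaction energy in electronic energy between the separate, relaxed molecules of the two sides at ωB97M-V/def2-TZVP//B3LYP-D3(BJ)/def2-SVP in the gas phase for the phenylsulfonyl member, -58.2 kcal/mol, is higher than that for the tert-butyl member, -60.0 kcal/mol. For these two transition states, the barrier in electronic energy above the separated molecules at B3LYP-D3(BJ)/def2-SVP in the gas phase for the tert-butyl member, 8.9 kcal/mol, and that for the phenylsulfonyl member, 9.0 kcal/mol, are about the same.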